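`O=C1CC[N+:4](=[CH2:7])[N-:2]1.C1CC1[CH:1]=[CH2:5]`

Question: what happens to the barrier of this cycloaddition, and to its transition state, when the cyclopropyl group on C1 is replaced by a methoxycarbonyloxy group?

The cyclopropyl member is drawn as `O=C1CC[N+:4](=[CH2:7])[N-:2]1.C1CC1[CH:1]=[CH2:5]>>O=C1CC[N:4]2[CH2:7][C@H:1](C3CC3)[CH2:5][N:2]12`, and the methoxycarbonyloxy member uses the same dipole with the alkene `COC(=O)O[CH:1]=[CH2:5]`. In the dipole `[CH2:7]=[N+:4]1CCC(=O)[N-:2]1`, the anionic N2 stands beside the lactam carbonyl inside a five-membered ring, and the methylene C7 is double-bonded to the cationic N4. In each alkene, C5 is an unsubstituted methylene end and C1 carries the group that varies. Two bonds form, C7-C1 and N2-C5, while C7-N4 drops to a single bond and C1-C5 drops to a single bond. The change therefore sits directly on an atom that gains a bond: C1 is joined to a carbon of a three-membered ring in one member and to an oxygen bearing an acyl group in the other.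

From the structures one would expect partial positive character at C1 in the transition state. The forecaster reasoned that both groups would support that charge. It thought the cyclopropyl ring would donate through its bent bonds. The forecaster judged the lone pair of the oxygen on C1 to be the stronger and more direct donor. The acyl group was thought to withdraw part of that density. The forecaster concluded that the methoxycarbonyloxy member would have the lower barrier, and that the cyclopropyl member would lie above it with weaker donation and a ring felt more beside the dipole.

Unless something else is named, barriers are counted from the separated molecules and given in electronic energy, in the gas phase, at ωB97M-V/def2-TZVP//B3LYP-D3(BJ)/def2-SVP. As to the direction, the blind forecast that the methoxycarbonyloxy member would have the lower barrier holds: the barrier in electronic energy above the separated molecules at ωB97M-V/def2-TZVP//B3LYP-D3(BJ)/def2-SVP in the gas phase for the methoxycarbonyloxy member, 10.1 kcal/mol, is lower than that for the cyclopropyl member, 12.2 kcal/mol. The blind forecast of 2.0 kcal/mol for the gap by which the methoxycarbonyloxy member would lie below the other, both barriers taken in electronic energy above the separated molecules at ωB97M-V/def2-TZVP//B3LYP-D3(BJ)/def2-SVP in the gas phase, came out 0.1 kcal/mol too small, which counts as a hit. Going from the cyclopropyl member to the methoxycarbonyloxy member, the barrier in electronic energy above the separated molecules at ωB97M-V/def2-TZVP//B3LYP-D3(BJ)/def2-SVP in the gas phase of the methoxycarbonyloxy member lies 2.1 kcal/mol below that of the cyclopropyl member.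

Both transition states have the endo shape. The bond at the changed atom, C7-C1, is the one to ask about, and then N2-C5. The bond orders are of Wiberg's kind, in the IAO basis, at B3LYP-D3(BJ)/def2-SVP. Across the pair, the two members are about the same in the C7-C1 distance, the N2-C5 distance, the share of its change in bond order that C7-C1 has made and the share of its change in bond order that N2-C5 has made, all at the transition state. The transition state is early in both members.

The calculation closes the step at `O=C1CCN2C[C@H](C3CC3)CN12` with a reaction energy for the cyclopropyl member of -44.5 kcal/mol in electronic energy between the separate, relaxed molecules of the two sides at ωB97M-V/def2-TZVP//B3LYP-D3(BJ)/def2-SVP in the gas phase. For `COC(=O)O[C@H]1CN2CCC(=O)N2C1` it gives a reaction energy for the methoxycarbonyloxy member of -45.5 kcal/mol in electronic energy between the separate, relaxed molecules of the two sides at ωB97M-V/def2-TZVP//B3LYP-D3(BJ)/def2-SVP in the gas phase.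

The barrier in electronic energy above the separated molecules at B3LYP-D3(BJ)/def2-SVP in the gas phase for the methoxycarbonyloxy member, 5.2 kcal/mol, is lower than that for the cyclopropyl member, 7.7 kcal/mol.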